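Start with the ring of atoms in which the bonds change, and read it from the reaction as drawn: `C/[N:3]=[N+:1](\C)[N-:9]C1CC1.FC(F)[C:5]#[CH:2]>>C[N:3]1[N:1](C)[N:9](C2CC2)[CH:2]=[C:5]1C(F)F`. The step drawn here, read from left to right, is a 1,3-dipolar cycloaddition of an azimine to an alkyne.

Which molecule brings which atoms? The azimine, `C/[N:3]=[N+:1](\C)[N-:9]C1CC1`, brings a chain of three nitrogens: N3, N1 and N9. The alkyne, `[CH:2]#[C:5]C(F)F`, brings the two carbons of its triple bond, C5 and C2. These five are the reacting atoms, and at the saddle point they form a ring of five atoms.

What sits on the chain? N3 carries a methyl group and is joined to N1 by a double bond. N1, the middle nitrogen, carries a second methyl group and the formal positive charge. N9, at the other end of the chain, carries a cyclopropyl group and the formal negative charge, and a single bond joins it to N1.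

And on the alkyne? C5 carries a difluoromethyl group, and C2 carries a hydrogen.

Which atoms pair up? You can read that from the labels: N3 meets C5, and N9 meets C2. Two bonds form, N3-C5 and N9-C2. Now look at the bonds already there. N3-N1 drops to a single bond. C5-C2 drops to a double bond.

What is new in the product, `C[N:3]1[C:5](C(F)F)=[CH:2][N:9](C2CC2)[N:1]1C`? You now have a five-membered ring of three nitrogens and two carbons. Each nitrogen bears three single bonds, and no atom carries a formal charge. C2 keeps its hydrogen and C5 its difluoromethyl group.

Both barriers count from the separated molecules, at B3LYP-D3(BJ)/def2-SVP, with geometries and harmonic frequencies of that level, as ideal gases at 298.15 K and 1 atm each; in this class two molecules meet at the saddle point. The Gibbs free energy of activation is the electronic barrier plus the changes in zero-point energy and thermal enthalpy, plus the entropy term, which is minus the temperature times the change in entropy. This reaction's barrier: 6.7 kcal/mol in electronic energy, 20.8 kcal/mol in free energy; the correction is +14.1 kcal/mol. Two molecules become one unit at the saddle point, so free motion turns into vibration: the entropy term alone comes to +13.5 kcal/mol. In the 338 reactions counted for this class the median correction is +13.7 kcal/mol, four in five from +12.1 kcal/mol to +14.7 kcal/mol; here it lies inside that range. Adding 13.7 kcal/mol to the electronic barrier of each of these reactions gave the one in free energy to within 1.6 kcal/mol in at least four cases in five: the margin to keep. 6.7 kcal/mol plus 13.7 kcal/mol makes 20.4 kcal/mol; computed: 20.8 kcal/mol; the gap, 0.4 kcal/mol, lies inside the margin.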